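The question is how high the barrier of the step `C/[N:3]=[N+:1](\C)[N-:2]c1cccc(Cl)c1.FC(F)(F)[C:6]#[CH:5]>>C[N:3]1[N:1](C)[N:2](c2cccc(Cl)c2)[CH:5]=[C:6]1C(F)(F)F` stands and what its transition state looks like.

The forecaster could see the structures, the bonds that change, the level, the medium and what was asked, and it could see no number of the calculation. The step drawn here, read from left to right, is a 1,3-dipolar cycloaddition of an azimine to an alkyne. Partner A is `C/[N:3]=[N+:1](\C)[N-:2]c1cccc(Cl)c1`, which bears N1, N2 and N3, and partner B is `[CH:5]#[C:6]C(F)(F)F`, which bears C5 and C6.

In partner A, N3 carries a methyl group and is drawn doubly bonded to the positively charged N1, which carries the second methyl group. N2 bears the formal negative charge and the meta-chlorophenyl ring. In partner B, C6 carries the trifluoromethyl group and C5 carries the hydrogen. Two new bonds form, N3-C6 and N2-C5. N3-N1 drops to a single bond, and C6-C5 is drawn triple in partner B and double in the product. The product is a five-membered ring of three nitrogens and two carbons.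

From these structures the forecaster reasoned that the trifluoromethyl group would make C5 the more electrophilic end of the alkyne. The forecaster reasoned that the formal negative charge would make N2 the more nucleophilic end of the dipole. The forecaster concluded that N2-C5 should be considerably further along than N3-C6 at the transition state. N3-C6 was expected to lag, with the longer distance of the two. The forecaster thought the dipole reactive and the alkyne a good partner, but it reasoned that the step would still have to pay for lost translational and rotational freedom and for bending the linear alkyne. From these costs the forecaster inferred a figure for the barrier counted from the complex. The forecaster pictured the alkyne as already noticeably bent at the transition state and expected a central transition state.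

Turning to the geometry, the calculation locates a saddle point with a single imaginary frequency of 380i cm-1. On the side of the trifluoromethyl group, the optimised structure has an N3-C6 distance of 2.10 Å at the transition state. The forecast of 2.40 Å for N3-C6 came out 0.30 Å too long. On the side of the aryl group stands an N2-C5 distance of 2.15 Å. The forecast of 2.15 Å for N2-C5 came out exactly right, which counts as a hit. For comparison, the ring of the product has an N3-C6 distance of 1.40 Å at the product end of the path and an N2-C5 distance of 1.42 Å.

Next come the bonds themselves, and the charges are IAO charges and the bond orders are of Wiberg's kind, in the IAO basis, at B3LYP-D3(BJ)/def2-SVP. The two new bonds carry an N3-C6 bond order of 0.36 at the transition state and an N2-C5 bond order of 0.33. The bonds of the old skeletons stand at an N3-N1 bond order of 1.31, an N1-N2 bond order of 1.27 and a C6-C5 bond order of 2.44. On average the two forming bonds stand at 32% of their change in bond order. The blind forecast that the transition state would be central does not hold: the saddle point is early. The path runs in one stage, with a synchronicity of 0.98 at the transition state.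

Between the partners, partner A has given up 0.11 e of charge at the transition state, and partner B has taken up 0.11 e of charge at the transition state. On the orbitals, the gap from the HOMO of partner B to the LUMO of partner A at B3LYP-D3(BJ)/def2-SVP, 7.2 eV, is larger than the gap from the HOMO of partner A to the LUMO of partner B at B3LYP-D3(BJ)/def2-SVP, 5.3 eV.

Now the energies. Unless something else is named, an energy here is a free energy (low modes after Grimme, 1 M) at ωB97M-V/def2-TZVP on geometries from B3LYP-D3(BJ)/def2-SVP in the gas phase, and a barrier is counted from the complex of the two partners. For the two distorted partners at the saddle point, the 14.1 kcal/mol of electronic energy to distort partner A, the 12.3 kcal/mol of electronic energy to distort partner B and the electronic interaction energy of -19.5 kcal/mol between them add up to the barrier of 6.9 kcal/mol in electronic energy above the separated molecules at B3LYP-D3(BJ)/def2-SVP in the gas phase. The step as a whole comes with a reaction energy in free energy (low modes after Grimme, 1 M) between the minima at the two ends of the path at ωB97M-V/def2-TZVP//B3LYP-D3(BJ)/def2-SVP in the gas phase that comes to -44.8 kcal/mol. To get there the system has to pass an 18.5 kcal/mol barrier in free energy (low modes after Grimme, 1 M) above the complex of the two partners at ωB97M-V/def2-TZVP//B3LYP-D3(BJ)/def2-SVP in the gas phase. The blind forecast of 22.0 kcal/mol for the barrier in free energy (low modes after Grimme, 1 M) above the complex of the two partners at ωB97M-V/def2-TZVP//B3LYP-D3(BJ)/def2-SVP in the gas phase came out 3.5 kcal/mol too high.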